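What could the forecaster see? The drawn structures, the bonds that change, and what was asked. What could it not see? Any number from the calculation. I put myself in that seat and go through it.

I read the structures myself. The reaction is `[H]/[N:4]=[C:5](O)/[CH:3]=[CH:6]/N.C=[CH2:9]>>C=[CH:9][CH:6](N)/[CH:3]=[C:5](/O)[NH2:4]`. One reactant is `[H]/[N:4]=[C:5](O)/[CH:3]=[CH:6]/N`. The other is `C=[CH2:9]`. In the reactant that holds nitrogen, N4 is doubly bonded to C5, and C5 carries a hydroxyl group. C5 is bonded to C3. C3 is doubly bonded to C6, and C6 carries an amino group. The other reactant offers C9 and the hydrogen H9 on it.

Now the bonds. C6-C9 forms. N4-H9 forms. C9-H9 breaks. C5-N4 drops to a single bond. C5-C3 rises to a double bond. C6-C3 drops to a single bond. I count the reacting atoms: N4, C5, C3, C6, C9, H9. They form a ring of six atoms at the transition state. The product is one molecule, `C=[CH:9][CH:6](N)/[CH:3]=[C:5](/O)[NH2:4]`.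

Next, the forecaster's reasoning. The forecaster reasoned that the cost would lie in giving up a strong and poorly polarised vinylic bond between carbon and hydrogen. It reasoned that the small alkene has no group that would help it into the cyclic arrangement. The forecaster thought the amino group on C6 would not help the new carbon-carbon bond. The forecaster thought the hydroxyl group on C5 would make N4 slightly more basic, and it thought that this would assist the hydrogen transfer. The forecaster judged neither effect strong enough to make the step easy, so it expected a demanding barrier.

On geometry, the forecaster expected H9 to sit roughly between C9 and N4. It expected N4-H9 to be somewhat longer than a finished bond of that kind. It expected C6-C9 to be still long and only partly made. The forecaster reasoned that the reaction should be close to thermoneutral and the cyclic rearrangement synchronous. From that it guessed a central transition state.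

That is the forecast. Now I look at the saddle point itself. The calculation gives lengths of 2.27 Å for C6-C9 and 1.18 Å for N4-H9 and 1.53 Å for C9-H9 at the transition state.

How far has each bond come? I need a convention for that: the charges are IAO charges and the bond orders are of Wiberg's kind, in the IAO basis, at B3LYP-D3(BJ)/def2-SVP on the data set's geometries. On the hydrogen transfer: C9-H9 stands at 66% of its change in bond order at the transition state, and N4-H9 stands at 64% of its change in bond order. For the pair, C9-H9 and N4-H9 are about equally far along at the transition state. On the carbon-carbon bond, C6-C9 stands at 34% of its change in bond order at the transition state. Setting it against the bond to nitrogen, the bond order of N4-H9 at the transition state, 0.57, is larger than that of C6-C9, 0.34. Over all three, on average the three forming and breaking bonds stand at 55% of their change in bond order at the transition state. The calculation also gives a synchronicity of 0.81 at the transition state. With the hydrogen transfer ahead of C6-C9, the step is less synchronous than the forecaster expected.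

The three bonds inside the nitrogen-bearing reactant are next. The calculation gives a bond order of 1.38 for C5-N4 at the transition state, a bond order of 1.37 for C5-C3 and a bond order of 1.31 for C6-C3.

A look at the charges. The calculation gives C9 with a charge of -0.36 e and H9 with a charge of 0.23 e. It gives N4 with a charge of -0.47 e and C6 with a charge of 0.06 e.

Now the energies. A word on the convention: energies are given in electronic energy at B3LYP-D3/TZVP in the gas phase, unless something else is named, and a barrier is counted from the separate reactants, each as the data set optimised it on its own. The energies are the RGD1 data set's own, at B3LYP-D3/TZVP; the set assigned the saddle point to this reaction with a trained classifier and reports no path followed from it at a DFT level; bond orders and charges are ours, at B3LYP-D3(BJ)/def2-SVP on the data set's geometries. For the forward step the calculation gives a barrier of 44.8 kcal/mol in electronic energy at B3LYP-D3/TZVP in the gas phase (above the separate reactants, each as the data set optimised it on its own). Between the two sides it gives a reaction energy of -1.6 kcal/mol in electronic energy at B3LYP-D3/TZVP in the gas phase (between the molecules of the two sides, each as the data set optimised it on its own). For the back reaction it gives a 46.4 kcal/mol reverse barrier in electronic energy at B3LYP-D3/TZVP in the gas phase (above the product as the data set optimised it on its own).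

I take the guesses one by one. On the carbon-carbon distance: the blind forecast of 2.15 Å for C6-C9 at the transition state came out 0.12 Å too short, which counts as a hit. On the distance from nitrogen to hydrogen: the forecast of 1.35 Å for N4-H9 came out 0.17 Å too long. On the height of the climb: the blind forecast of 50.0 kcal/mol for the barrier in electronic energy at B3LYP-D3/TZVP in the gas phase (above the separate reactants, each as the data set optimised it on its own) came out 5.2 kcal/mol too high. On where the saddle point stands: the blind forecast that the transition state would be central holds: this is a central transition state.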